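`C[C@H]1C[C@:1]2(C)[N:5]=[CH:2][C@H:6]1[N:8]=[N:3]2>>C[C@H]1C[C:1](C)=[N:5][CH:2]=[CH:6]1.[N:8]#[N:3]`

`CC(=O)O[C@@H]1C[C@@:1]2(C)[N:5]=[CH:2][C@@H:6]1[N:8]=[N:3]2>>CC(=O)O[C@@H]1C[C:1](C)=[N:5][CH:2]=[CH:6]1.[N:8]#[N:3]`

Read from left to right, both reactions drawn here are of one class: each is a retro-Diels-Alder loss of dinitrogen from the bridged adduct of an azine and an alkene or allene.

The methyl member and the acetoxy member share one bridged bicyclic core. Its bridgeheads are C1, which carries a methyl group, and C6, which carries a hydrogen. Three bridges of two atoms each join them. In one bridge, N3 is bonded to C1 and N8 to C6, with N3-N8 drawn as a double bond. In another, N5 is bonded to C1 and C2 to C6, with C2-N5 drawn as a double bond. The third bridge is saturated: a methylene carbon is bonded to C1 and an unlabelled ring carbon to C6. In both reactions, C1-N3 and N8-C6 break. In the same step, C1-N5 rises to a double bond, C6-C2 rises to a double bond, C2-N5 drops to a single bond and N3-N8 rises to a triple bond. The one group that differs stands on the unlabelled ring carbon: a methyl group in the methyl member, an acetoxy group bonded through oxygen in the acetoxy member. This places it next to C6, a reacting atom, with the methylene carbon between it and C1. The products are dinitrogen, from N3 and N8, and a six-membered ring of C1, N5, C2, C6 and the two carbons of the saturated bridge, which retains the methyl group on C1 and the group that differs.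

Gaps of 1.0 kcal/mol or less are left uncalled; both members' barriers are counted from the reactant at its lowest located minimum; all barriers here are electronic energies in the gas phase; no structure is optimised anew for either level: the geometries are those of B3LYP-D3(BJ)/def2-SVP. At B3LYP/def2-SVP, the methyl member has a barrier of 7.3 kcal/mol and the acetoxy member one of 6.1 kcal/mol, a gap of 1.2 kcal/mol with the acetoxy member as the lower. For the methyl member the barrier at B3LYP-D3(BJ)/def2-SVP is 7.5 kcal/mol, for the acetoxy member it is 6.3 kcal/mol; the gap is 1.2 kcal/mol, and the lower barrier is the acetoxy member's. Between B3LYP/def2-SVP and B3LYP-D3(BJ)/def2-SVP the two barriers move by +0.2 kcal/mol (the methyl member) and +0.2 kcal/mol (the acetoxy member); the gap, the acetoxy member's barrier less the methyl member's, stays at -1.2 kcal/mol: unchanged to the tenth. Taking the counted pairs of the class together, 416 pairs of 385 reactions, by size, the median move is 0.3 kcal/mol for a barrier and 0.1 kcal/mol for a gap, and eight gaps of ten move by 0.3 kcal/mol or less; of the 70 pairs whose gap is called at B3LYP/def2-SVP, the order at B3LYP-D3(BJ)/def2-SVP is the same in 51, the reverse in none and too close to call in 19; the class's count takes in this pair too. For a further pair of this class, the estimate of the gap at B3LYP-D3(BJ)/def2-SVP is the gap at B3LYP/def2-SVP, to within 0.3 kcal/mol in eight cases of ten; against a gap's 0.1 kcal/mol, a barrier's own median move is 0.3 kcal/mol: twice as much or more; what is counted is what the change of level does to a pair's gap, not the error of either level. For this pair the gap's move is 0.0 kcal/mol: within the 0.3 kcal/mol that covers eight cases of ten; the pair's order holds: the acetoxy member has the lower barrier at B3LYP/def2-SVP and at B3LYP-D3(BJ)/def2-SVP.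

How often such an estimate holds was counted on some computed cases of the class; for further cases it may hold less often.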